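`C=[C:9](N)/[C:3]([OH:6])=[CH:4]/C(=O)O`

The bond to make is C9-C4 and the bond to break is C3-C9, in this step: `C=[C:9](N)/[C:3]([OH:6])=[CH:4]/C(=O)O>>[H]/[O+:6]=[C-:3]\[CH:4](C(=O)O)[C:9](=C)N`. This step is classed by the bonds that change in it: a carbon-carbon bond forms, a carbon-carbon bond breaks, a carbon-oxygen single bond becomes a double bond and a carbon-carbon double bond becomes a single bond; the other members are steps that start from one molecule, taken from a public data set and computed anew, that share this pattern. In the steps of one class the same bonds change and the same ones share an atom; the members have at most 10 non-hydrogen atoms.

The reactant is an open chain of five carbons: a methylene end, C9, C3, C4 and the carbon of the carboxylic acid group. C9 carries an amino group and is double-bonded to the methylene end. C3 carries the hydroxyl oxygen O6 and is double-bonded to C4, which carries one hydrogen and the acid group. The two double bonds flank C3-C9, the single bond that is lost.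

In the product C9-C4 is the new bond, and C4 now bears C3, C9, the acid group and its hydrogen. C3-C4 drops to a single bond and C3-O6 rises to a double bond. C3 now bears two atoms, O6 and C4, and a formal negative charge. O6 bears its hydrogen and a formal positive charge. At the saddle point three of the four labelled atoms form a ring, and the other labelled atom lies outside it.

Both barriers count from the minimum at the reactant end of the path, at B3LYP-D3(BJ)/def2-SVP in the gas phase, with geometries and harmonic frequencies of that level; in this class one molecule passes through the saddle point. A barrier with zero-point energy is the electronic barrier plus the change in the energy that vibrations retain at absolute zero. This step's barrier is 82.9 kcal/mol in electronic energy and 80.7 kcal/mol with zero-point energy: a correction of -2.2 kcal/mol. Among 65 steps of this class the correction runs from -2.5 kcal/mol to -1.4 kcal/mol in four cases of five, with -1.9 kcal/mol as its median; the step told here lies inside that range. With only the electronic barrier of a further step in hand: take off 1.9 kcal/mol, keep 0.6 kcal/mol as margin; at least four of five counted steps lay inside. Tried on this step: 82.9 kcal/mol with 1.9 kcal/mol taken off comes to 81.0 kcal/mol; the calculation gives 80.7 kcal/mol: 0.3 kcal/mol off, inside the margin.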